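The question is which bonds change in this step, and between which atoms. Read from the drawing `N#CC1CC[C:3](=[O+:9][O-:2])CC1>>N#CC1CC[C:3]2(CC1)[O:9][O:2]2`, a cyano group sits on a ring carbon, and two methylene groups sit next to the reacting carbon. The step drawn here, read from left to right, is a closure of a carbonyl oxide to a dioxirane. The left side is one neutral molecule, a six-membered carbon ring that bears the cyano group on one ring carbon and the carbonyl oxide group on the ring carbon across from it. In that group C3 carries O9 by a double bond, and O9 carries O2 by a single bond. Formal charges stand on the two oxygens: plus on O9, the middle atom of the chain, and minus on O2, its end atom. C3 bears no hydrogen, and O2 has no bond beyond the one to O9. The right side is again one molecule, and it carries no formal charge. It holds a three-membered ring of one carbon and two oxygens, and that carbon is also a member of the six-membered ring, the one atom the two rings share. The step breaks no bond; C3-O2 forms as the one new bond, and C3-O9 drops to a single bond. Everything here is at B3LYP-D3(BJ)/def2-SVP in the gas phase, the geometries and harmonic frequencies too; both reaction energies are taken between the reactant and the product, each at its lowest located minimum, the reactant side's energy being taken off the product side's; in this class one molecule becomes another; 298.15 K, every species an ideal gas at 1 atm; the entropy term means minus the temperature times the entropy of the product side less that of the reactant side, so lost entropy shows as a plus. This step has an electronic reaction energy of -22.6 kcal/mol; in free energy it stands at -21.0 kcal/mol: a correction of +1.6 kcal/mol. The number of molecules stays the same, so translation and nearly all rotation carry over: the entropy term alone comes to +1.1 kcal/mol; the rest of the correction, +0.5 kcal/mol, is zero-point energy and thermal enthalpy. Leaving the class aside and counting all 17,607 computed steps in which one molecule becomes another, none larger than 26 non-hydrogen atoms, the median of the corrections is +0.1 kcal/mol and four in five fall between -1.6 kcal/mol and +3.1 kcal/mol; without a class to go by, the rule by the count of molecules gives the estimate: the electronic reaction energy itself, with a margin of 3.0 kcal/mol. Taken by itself, this class has 32 counted steps with a median correction of +1.1 kcal/mol, and +0.3 kcal/mol to +1.6 kcal/mol holds four in five; this step's own correction lies at the upper end of that range. On a further step of the class the estimate of the reaction energy in free energy is its electronic reaction energy plus 1.1 kcal/mol, with a margin of 0.8 kcal/mol, and at least four in five of the counted corrections lie that near the median; such a margin covers the correction alone and says nothing of how accurate either reaction energy is; a class whose margin is over half of its median (0.8 kcal/mol on 1.1 kcal/mol) settles the correction's sign in four cases of five and leaves its size between +0.3 kcal/mol and +1.6 kcal/mol: the sign carries over, the amount does not. This step by the count of molecules: -22.6 kcal/mol unchanged, against -21.0 kcal/mol from the calculation, a gap of 1.6 kcal/mol, inside the count's margin of 3.0 kcal/mol. By the class's rule the estimate is -22.6 kcal/mol plus 1.1 kcal/mol, or -21.5 kcal/mol: a gap of 0.5 kcal/mol to the computed -21.0 kcal/mol, inside that rule's margin of 0.8 kcal/mol; of the two the class's rule lands nearer.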